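How high is the barrier of the step `CO[C:1](=O)[C@@:5]1(C)[CH:2]=[CH:7][C:9](c2cc(F)cc(F)c2)=[CH:4]1>>CO[C:1](=O)[C@@H:2]1[C:5](C)=[CH:4][C:9](c2cc(F)cc(F)c2)=[CH:7]1`, and what does its transition state look like?

The forecaster could see the drawn structures, the bonds that change, the level and the medium. It could see no number of the calculation.

The reactant holds a ring of five carbon atoms. Going round it, the atoms are C5, C2, C7, C9 and C4. C5 carries a methyl group and the ester group, which is attached through its carbonyl carbon C1, and C9 carries the difluorophenyl group. C2 and C7 are joined by a double bond, and so are C9 and C4. In the product C1 stands on C2, which now bears a hydrogen, and C5 keeps its methyl group. C1-C2 forms and C1-C5 breaks. C5-C4 rises to a double bond and C7-C9 rises to a double bond. C2-C7 drops to a single bond and C9-C4 drops to a single bond.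

As drawn, from left to right, this step is a [1,5]-sigmatropic shift of an acyl group around a cyclopentadiene ring.

The forecaster pictured one migration in which C1 would bridge C5 and C2 at the transition state. It reasoned that the carbonyl carbon would be electrophilic and that its pi system could interact with the highest occupied orbital of the diene in the bridged geometry. That interaction should lower the barrier relative to a simple alkyl migration. The forecaster concluded that an ester shift should be easier than a methyl or aryl shift and that it should still have a true thermal barrier. Both partial bonds at the bridge were expected to have similar character, with distances close to one another. The forecaster expected C1-C5 to be slightly shorter than C1-C2 because the product should be a bit more stable. It judged the bridge balanced enough to call the transition state central.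

Now the calculation. The path runs in one stage. It starts with a C1-C5 distance of 1.53 Å at the reactant end of the path. The optimised saddle point, with a single imaginary frequency of 616i cm-1, has a C1-C5 distance of 1.91 Å at the transition state. The forecast of 2.12 Å for C1-C5 was 0.21 Å too long. The same structure has a C1-C2 distance of 1.91 Å. The forecast of 2.20 Å for C1-C2 was 0.29 Å too long. C1-C2 at the transition state, 1.91 Å, and C1-C5, 1.91 Å, are about the same. Next comes a C1-C2 distance of 1.52 Å at the product end of the path.

Bond orders are the following question. The charges are IAO charges and the bond orders are of Wiberg's kind, in the IAO basis, at B3LYP-D3(BJ)/def2-SVP. How far have the bonds come at the saddle point? Around C1 stand a bond order of 0.41 for C1-C2 at the transition state and a bond order of 0.42 for C1-C5. In the ring the calculation has a bond order of 1.33 for C5-C4 and a bond order of 1.36 for C7-C9. Beside them stand a bond order of 1.38 for C2-C7 and a bond order of 1.40 for C9-C4. C1-C2 stands at 44% of its change in bond order, and C1-C5 stands at 55% of its change in bond order. The two forming and breaking bonds have made 49% of their change in bond order on average, with a synchronicity of 0.88 at the transition state. C1-C2 makes up 52% of the stretching of the two forming and breaking bonds in the imaginary mode, and C1-C5 makes up 48% of the stretching of the two forming and breaking bonds in the imaginary mode. The blind forecast that the transition state would be central holds: the saddle point is central.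

The energies remain. Barriers are counted from the minimum at the reactant end of the path; unless something else is named they are given in electronic energy, in the gas phase, at ωB97M-V/def2-TZVP//B3LYP-D3(BJ)/def2-SVP. The step comes with a -2.4 kcal/mol reaction energy in electronic energy between the minima at the two ends of the path at ωB97M-V/def2-TZVP//B3LYP-D3(BJ)/def2-SVP in the gas phase. What of a surrounding solvent? Going from the gas phase to the SMD (solvation model based on density) continuum model of acetonitrile at B3LYP-D3(BJ)/def2-SVP, in electronic energy, moves the barrier, counted from the reactant at its lowest located minimum, by 0.5 kcal/mol, which counts as about the same. Going from the gas phase to the SMD (solvation model based on density) continuum model of toluene at B3LYP-D3(BJ)/def2-SVP, in electronic energy, moves the barrier, counted from the reactant at its lowest located minimum, by 0.3 kcal/mol, which counts as about the same. The height of the climb is the final question. On the geometries optimised at B3LYP-D3(BJ)/def2-SVP, the saddle point's and those of the minima on both sides, the barrier in electronic energy above the minimum at the reactant end of the path in the gas phase comes to 28.1 kcal/mol at B3LYP-D3(BJ)/def2-SVP, 27.9 kcal/mol at B3LYP/6-31G(d), 28.3 kcal/mol at B3LYP-D3(BJ)/6-31G(d), 29.6 kcal/mol at ωB97X-D/def2-SVP and 30.5 kcal/mol at ωB97M-V/def2-TZVP. The blind forecast of 27.0 kcal/mol for the barrier in electronic energy above the minimum at the reactant end of the path at ωB97M-V/def2-TZVP//B3LYP-D3(BJ)/def2-SVP in the gas phase was 3.5 kcal/mol too low.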